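`[CH:3]#[N+:4][NH-:2].C[C:6]#[C:7]c1cccnc1`

The question is what the barrier of this step comes to, and how the number depends on the kind of energy in which it is quoted.

The ring in which the bonds change holds five atoms, N2, N4 and C3 of one partner and C7 and C6 of the other, in the reaction `[CH:3]#[N+:4][NH-:2].C[C:6]#[C:7]c1cccnc1>>C[c:6]1[nH:2][n:4][cH:3][c:7]1-c1cccnc1`. Read from the structures, C3 and N2 are the two ends of the chain C3, N4, N2, while C6 and C7 are the two carbons of the triple bond. C7 carries the pyridine ring and C6 carries the methyl group. Two bonds form in this step, C3-C7 and N2-C6, and N2 keeps its hydrogen in the new five-membered ring. The step drawn here, read from left to right, is a 1,3-dipolar cycloaddition of a nitrile imine to an alkyne.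

Two questions stand open. How high does the saddle point lie above the separated molecules? And how does that height change on the way from the bare electronic energy to a free energy at a chosen standard state?

Energies are given in electronic energy at ωB97M-V/def2-TZVP//B3LYP-D3(BJ)/def2-SVP in the gas phase and a barrier is counted from the separated molecules, unless something else is named. The bare electronic energy is the starting point, and the calculation gives a barrier that comes to 11.0 kcal/mol above the separated molecules, in electronic energy at ωB97M-V/def2-TZVP//B3LYP-D3(BJ)/def2-SVP in the gas phase. The zero-point vibrations come next, and with them the saddle point shows a barrier that comes to 12.1 kcal/mol above the separated molecules, in electronic energy with zero-point energy at ωB97M-V/def2-TZVP//B3LYP-D3(BJ)/def2-SVP in the gas phase. As a shift, going from electronic energy to electronic energy with zero-point energy at B3LYP-D3(BJ)/def2-SVP in the gas phase raises the barrier, counted from the separated molecules, by 1.1 kcal/mol. Enthalpy is the next kind, and the step shows a barrier that comes to 11.5 kcal/mol above the separated molecules, in enthalpy at ωB97M-V/def2-TZVP//B3LYP-D3(BJ)/def2-SVP in the gas phase. Written as a shift once again, going from electronic energy to enthalpy at B3LYP-D3(BJ)/def2-SVP in the gas phase moves the barrier, counted from the separated molecules, by 0.5 kcal/mol: the two values count as about the same.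

The free energy comes next, first with all modes harmonic, and the computed saddle point shows a barrier that comes to 24.4 kcal/mol above the separated molecules, in free energy (harmonic, 1 atm) at ωB97M-V/def2-TZVP//B3LYP-D3(BJ)/def2-SVP in the gas phase. Going from electronic energy to free energy (harmonic, 1 atm) at B3LYP-D3(BJ)/def2-SVP in the gas phase raises the barrier, counted from the separated molecules, by 13.4 kcal/mol. What happens when the low modes receive their own treatment? Handled after Grimme, they bring a barrier that comes to 24.3 kcal/mol above the separated molecules, in free energy (low modes after Grimme, 1 atm) at ωB97M-V/def2-TZVP//B3LYP-D3(BJ)/def2-SVP in the gas phase.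

The remaining choice is the standard state. The standard state of a free energy for a dissolved species is the fixed reference concentration at which that species is taken, in place of a fixed reference pressure. The harmonic treatment then yields a barrier that comes to 22.5 kcal/mol above the separated molecules, in free energy (harmonic, 1 M) at ωB97M-V/def2-TZVP//B3LYP-D3(BJ)/def2-SVP in the gas phase. The treatment after Grimme yields a barrier that comes to 22.4 kcal/mol above the separated molecules, in free energy (low modes after Grimme, 1 M) at ωB97M-V/def2-TZVP//B3LYP-D3(BJ)/def2-SVP in the gas phase.

The step leads to the product `Cc1[nH]ncc1-c1cccnc1`. It has a reaction energy that comes to -104.8 kcal/mol between the minima at the two ends of the path, in electronic energy at ωB97M-V/def2-TZVP//B3LYP-D3(BJ)/def2-SVP in the gas phase. It also has a reaction energy that comes to -100.7 kcal/mol between the minima at the two ends of the path, in electronic energy at B3LYP-D3(BJ)/def2-SVP in the gas phase.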